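The bonds to be made and broken stand in the labels of the reaction `CC(C)/[CH:5]=[S+:7]/[O-:2].O=C(C(F)(F)F)[CH:3]=[CH2:6]>>CC(C)[C@@H:5]1[S:7][O:2][CH2:6][C@@H:3]1C(=O)C(F)(F)F`. The step drawn here, read from left to right, is a 1,3-dipolar cycloaddition of a sulfine (a thiocarbonyl oxide) to an alkene. Two bonds form, C5-C3 and O2-C6, and each of them joins an atom of one partner to an atom of the other. The drawing shows no bond that breaks outright: C5-S7 drops to a single bond, and C3-C6 drops to a single bond. The sulfine `CC(C)/[CH:5]=[S+:7]/[O-:2]` supplies the chain of C5, S7 and O2. C5 bears one hydrogen and an isopropyl group and is joined by a double bond to S7. S7 carries a formal positive charge, and O2, attached to S7, carries a formal negative charge. The alkene `[CH2:6]=[CH:3]C(=O)C(F)(F)F` supplies the double bond between C3 and C6. C6 is a methylene end with no substituent. C3 bears one hydrogen and a trifluoroacetyl group, whose carbonyl carbon is attached directly to C3 and also carries a trifluoromethyl group. The reaction as drawn therefore links C5, the carbon with the isopropyl group, to C3, the carbon with the trifluoroacetyl group, and it links O2 to the unsubstituted methylene end C6. In the product `CC(C)[C@@H:5]1[S:7][O:2][CH2:6][C@@H:3]1C(=O)C(F)(F)F` both formal charges are gone, and S7 is a neutral sulfur joined to C5 and O2. The product holds a saturated ring of five atoms, running C5, S7, O2, C6, C3 and back to C5. Of these ring atoms, C5, S7 and O2 come from the sulfine, and C6 and C3 come from the alkene. The isopropyl group and the trifluoroacetyl group stand on neighbouring ring carbons, C5 and C3, and both of these carbons are drawn as stereocentres. C6 is now a ring methylene between O2 and C3. The carbonyl group and the trifluoromethyl group gain no new bond in the drawing and stay on C3 as one substituent. At the saddle point the reacting atoms form a ring of five atoms, C5, S7, O2, C6 and C3, and the transition state is endo, with the trifluoroacetyl carbonyl group s-cis to the C3-C6 double bond. At B3LYP-D3(BJ)/def2-SVP in the gas phase: electronic energies, counted from the complex of the two partners; a bond's progress is the share made of its change in Wiberg bond order between the path's two ends. The barrier comes to 8.0 kcal/mol, the reaction energy to -30.9 kcal/mol. The saddle point in numbers: C5-C3 2.65 Å (bond order 0.19) and O2-C6 1.80 Å (bond order 0.54). At the saddle point the two forming bonds have come 36% of their way on the mean; its class, 299 steps computed alike, has a median of 37%, with eight of ten from 33% to 39%: this step lies inside that span. Cut in two at their median reaction energy, -30.6 kcal/mol, these steps part so: the more downhill half has its saddle points at a median of 36%, the other half at 38%: in this class the bonds have come less far at the saddle points of the more downhill steps; this step is of the more downhill half. Beside two other classes computed alike, from the most downhill on, each with its median reaction energy and the median of how far the bonds have come at its saddle points: a 1,3-dipolar cycloaddition of a nitrone to an alkyne, 223 steps: -43.3 kcal/mol, 31%; this step's class, 299 steps: -30.6 kcal/mol, 37%; a [2+2] cycloreversion of a cyclobutanone to a ketene and an alkene, 32 steps: +22.7 kcal/mol, 52%. In this step's class the bonds have come within 4 points of the class's median in eight of ten or more of the steps: so much to allow for on a next step of the class; less far the more downhill that next step is. A basis as small as def2-SVP describes oxidised sulfur poorly. On the same geometries the more reliable ωB97M-V/def2-TZVP gives this step a barrier of 14.8 kcal/mol and a reaction energy of -26.4 kcal/mol. At ωB97M-V/def2-TZVP the median reaction energy for this step's class would be about -27 kcal/mol in place of -30.6 kcal/mol.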